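Which bonds change in `N#C[C:7]#[N+:6][O-:2].CN(C)/[CH:3]=[CH:9]/C#N>>CN(C)[C@H:3]1[O:2][N:6]=[C:7](C#N)[C@@H:9]1C#N`, and how high is the barrier of this step?

On the left stands the nitrile oxide `N#C[C:7]#[N+:6][O-:2]`. A cyano group sits on C7, and C7 is drawn with a triple bond to N6. N6 carries O2; N6 bears the formal plus charge and O2 the formal minus charge. The chain of C7, N6 and O2 has C7 and O2 as its two ends. The partner `CN(C)/[CH:3]=[CH:9]/C#N` is an alkene with the double bond C9-C3. A dimethylamino group sits on C3, a cyano group sits on C9, and each of these two carbons carries one hydrogen. Each reactant is neutral overall.

The product `CN(C)[C@H:3]1[O:2][N:6]=[C:7](C#N)[C@@H:9]1C#N` shows which end goes to which carbon. O2 is bonded to C3, the carbon with the dimethylamino group, and C7 is bonded to C9, the carbon with the cyano group. The ring as drawn has five atoms: C3, O2, N6, C7 and C9, in that sequence around the ring. The two cyano groups stand on the neighbouring ring atoms C7 and C9, and the dimethylamino group stands on C3, next to O2. The product bears no formal charges. This is a cycloaddition: the two ends of the chain add across the double bond of the alkene. At the saddle point the reacting atoms form a ring of five atoms. The structures leave one thing open, the height of the barrier.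

Each number in a solvent rests on single points at the gas-phase geometries, in electronic energy at B3LYP-D3(BJ)/def2-SVP, and is set against the gas phase; the barrier is counted from the complex of the two partners; up to 0.5 kcal/mol counts as about the same. The calculation finds a barrier of 14.5 kcal/mol in the gas phase. Acetonitrile lowers the barrier by 3.4 kcal/mol in the conductor-like model and lowers it by 3.1 kcal/mol in SMD. Toluene lowers the barrier by 1.8 kcal/mol in the conductor-like model and lowers it by 0.4 kcal/mol in SMD: the second counts as about the same as in the gas phase. In the conductor-like model the barrier comes out 1.6 kcal/mol lower in acetonitrile than in toluene. By charge is meant the IAO charge. The labelled atoms are C7, N6 and O2 of the nitrile oxide and C3 and C9 of the alkene; at them C7-C9 and O2-C3 form, C7-N6 drops to a double bond, C9-C3 drops to a single bond, and N6-O2 is drawn single on both sides. At the transition state the labelled atoms bear 0.13 e less charge, signs aside, than at the reactant end of the path. Take 100 steps computed alike whose labelled atoms bear over 0.10 e less charge, signs aside, at the transition state: acetonitrile in the conductor-like model lowers the barrier in 31 of them, leaves it about the same in 35 and raises it in 34; this step is among the 31 with the lower barrier; in SMD acetonitrile lowers this step's barrier.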